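`C/[N+:7]([CH2-:8])=[CH:3]/C#N.CC(=O)[C:2](C)=[CH2:1]`

The new bonds to be made are C3-C2 and C8-C1, in `C/[N+:7]([CH2-:8])=[CH:3]/C#N.CC(=O)[C:2](C)=[CH2:1]>>CC(=O)[C@:2]1(C)[C@@H:3](C#N)[N:7](C)[CH2:8][CH2:1]1`. No bond breaks outright, and C2-C1 drops to a single bond. That much can be read from the drawing alone, and it is worth setting out what each partner brings to it.

The three-atom partner is `[CH2-:8]/[N+:7](C)=[CH:3]\C#N`. Its nitrogen, N7, bears a methyl group and a formal positive charge and stands between two carbons. One of them, C8, is a methylene end with a formal negative charge, attached to N7 by a single bond as drawn. The other, C3, bears one hydrogen and the cyano group and is joined to N7 by a double bond as drawn. The chain of C8, N7 and C3 therefore has two carbon ends, and these are the atoms that take up the new bonds.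

The two-atom partner is `[CH2:1]=[C:2](C)C(C)=O`. Here C1 is a terminal methylene, and C2, joined to it by a double bond, bears a methyl group and an acetyl group and no hydrogen. The acetyl group stands on C2 in the product just as it does in this partner.

Three atoms from one partner and two from the other close a five-membered ring, and the product is `CC(=O)[C@@:2]1(C)[CH2:1][CH2:8][N:7](C)[C@@H:3]1C#N`. Going round it, C2 is bonded to C3, C3 to N7, N7 to C8, C8 to C1, and C1 back to C2. The drawing thus pairs the ends: the carbon with the cyano group meets the carbon with the acetyl and methyl groups, and the two methylene carbons become neighbours. N7 ends with three single bonds and no formal charge. C2 and C3 are neighbouring stereocentres in the product, each with its configuration drawn. The saddle point that connects these structures has the endo shape, and in it the acetyl carbonyl group is s-cis to the reacting C2-C1 double bond.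

Energies are electronic, at B3LYP-D3(BJ)/def2-SVP; the barrier is counted from the complex of the two partners; each number in a solvent rests on single points at the gas-phase geometries and is set against the gas phase; 0.5 kcal/mol or less counts as about the same. The calculation gives this step a barrier of 2.6 kcal/mol in the gas phase. For acetonitrile, the conductor-like model lowers the barrier by 0.2 kcal/mol; SMD lowers it by 0.1 kcal/mol: both count as about the same as in the gas phase. For toluene, the conductor-like model lowers the barrier by 0.1 kcal/mol; SMD leaves it unchanged to the tenth of a kcal/mol: both count as about the same as in the gas phase. Acetonitrile and toluene leave the barrier about where the other does, 0.1 kcal/mol apart, both in the conductor-like model. Charges are IAO charges. The labelled atoms are C1 and C2, joined by the double bond of `[CH2:1]=[C:2](C)C(C)=O`, and C3, N7 and C8, the three-atom chain of `[CH2-:8]/[N+:7](C)=[CH:3]\C#N`; at them C3-C2 and C8-C1 form and C2-C1 drops to a single bond. The labelled atoms bear 0.14 e less charge, whatever its sign, at the transition state than at the reactant end of the path. Take 100 steps computed alike whose labelled atoms bear over 0.10 e less charge, signs aside, at the transition state: acetonitrile in the conductor-like model lowers the barrier in 31 of them, leaves it about the same in 36 and raises it in 33; this step is among the 36 with about the same barrier; in SMD acetonitrile leaves this step's barrier about the same.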